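Which bonds change in this step, and what sits on the atoms that react?

Begin with the drawing: `CC[C:8](CC)([CH2:3]C(C)=O)[Se@@:5](C)=[O:4]>>CC[C:8](CC)=[CH:3]C(C)=O.C[Se:5][OH:4]`. The step drawn here, read from left to right, is a selenoxide syn elimination.

Se5 carries a methyl group, O4 by a double bond, and C8. Besides Se5 and C3, C8 carries two ethyl groups, and it has no hydrogen of its own. C3 bears H3, a second hydrogen and an acetyl group, whose carbonyl carbon is joined directly to C3. On the right stand two molecules. One is an unsaturated ketone, with the two ethyl groups on C8 and the acetyl group and one hydrogen on C3. The other is a small selenium compound, in which Se5 has a methyl group and a single bond to O4, and O4 carries the former H3. Between the two sides, H3 passes from C3 to O4: H3-C3 breaks and H3-O4 forms. C8-Se5 breaks as well, and C3-C8 rises to a double bond.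

One level serves throughout, B3LYP-D3(BJ)/def2-SVP, and the energies are electronic; the zero of every barrier is the reactant at its lowest located minimum; the structures are the gas-phase ones throughout, and a solvent model is laid on them in single-point calculations. The barrier of this step is 11.8 kcal/mol in the gas phase, 12.5 kcal/mol in a conductor-like polarizable continuum model of toluene: a change of +0.7 kcal/mol. In the class as counted, 134 steps, the median shift of the barrier is +1.1 kcal/mol; eight of ten lie between +0.4 kcal/mol and +1.5 kcal/mol; this step, itself counted, lies within that span. Should a further step of the class come up, to get the barrier in the conductor-like model of toluene, add 1.1 kcal/mol to the one in the gas phase, the margin being 0.7 kcal/mol, the span's greatest distance from the median; the margin tells how well the one medium's barrier can stand in for the other's, nothing on the continuum model's accuracy; with 0.7 kcal/mol of margin on 1.1 kcal/mol, eight cases of ten share the sign of the shift, while its size runs from +0.4 kcal/mol to +1.5 kcal/mol. Taking this step as the case, 11.8 kcal/mol plus 1.1 kcal/mol is 12.9 kcal/mol; the barrier computed in the conductor-like model of toluene is 12.5 kcal/mol, so that 0.4 kcal/mol lies between the two, inside the margin; without the 1.1 kcal/mol of the rule the gap is 0.7 kcal/mol.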